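The groups on the reacting atoms can be read off the two structures directly. In the nitrile sulfide `CCOC(=O)[C:7]#[N+:4][S-:9]` the reacting atoms form a chain of C7, N4 and S9. C7 carries the ethyl ester group through its carbonyl carbon and is joined to N4 by a triple bond. N4 bears a formal positive charge and S9, at the end of the chain, a formal negative charge, with no further substituent on either. The oxygen atoms and the ethyl chain of the ester group carry no labels and are drawn alike on both sides. In the alkene `C[C:6]1=[CH:8]C1` a double bond joins C6 and C8. C6 carries a methyl group, C8 carries one hydrogen, and each is bonded as well to an unlabelled methylene carbon. The alkene is drawn as a three-membered ring.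

Drawn as a whole, the reaction is `CCOC(=O)[C:7]#[N+:4][S-:9].C[C:6]1=[CH:8]C1>>CCOC(=O)[C:7]1=[N:4][S:9][C@:6]2(C)C[C@H:8]12`.

As drawn, from left to right, this step is a 1,3-dipolar cycloaddition of a nitrile sulfide to an alkene.

Two bonds form, C7-C8 and S9-C6. C8-C6 drops to a single bond, and C7-N4, triple on the left, is drawn double on the right. The product `CCOC(=O)[C:7]1=[N:4][S:9][C@:6]2(C)C[C@H:8]12` holds a five-membered ring fused to a three-membered ring and carries no formal charges. In it the ester group stands on C7, the methyl group on C6, and S9 is bonded to N4 and C6. C8 is bonded to C7 in it, C6 to S9, and each keeps its bond to the methylene carbon.

Following the path calls for two conventions. Barriers are counted from the complex of the two partners; unless something else is named they are given in electronic energy, in the gas phase, at B3LYP-D3(BJ)/def2-SVP. Further, by bond order is meant the Wiberg bond order in the IAO basis, by charge the IAO charge.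

Where does the transition state lie? The transition state lies at 19% of the stretch of the path in which the bonds change. Judged by how far the bond changes have come at the transition state, 17% on average (under 40% early, over 60% late), the transition state is early; the per cent of the stretch says where it lies on the way, which is another measure. The path has a single stage.

How high does the calculation place it? The calculation gives a barrier of 6.5 kcal/mol in electronic energy above the complex of the two partners at B3LYP-D3(BJ)/def2-SVP in the gas phase. Beside it stands a barrier of 9.4 kcal/mol in electronic energy above the complex of the two partners at ωB97M-V/def2-TZVP//B3LYP-D3(BJ)/def2-SVP in the gas phase.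

At what distances do C7-C8 and S9-C6 stand along the path? At 24% of the stretch of the path in which the bonds change the electronic energy at B3LYP-D3(BJ)/def2-SVP in the gas phase is 6.1 kcal/mol above the complex of the two partners, with C7-C8 at 2.23 Å (bond order 0.29), S9-C6 at 2.97 Å (0.19). The same two labels, C7-C8 and S9-C6, come up again at the close of that stretch. At 100% of that stretch the energy is -57.9 kcal/mol, with C7-C8 at 1.51 Å (bond order 1.01), S9-C6 at 2.06 Å (0.87). At 100% of that stretch the path is not yet at its end: the energy there lies 8.2 kcal/mol above the minimum at the product end of the path. The step carries a reaction energy in electronic energy between the minima at the two ends of the path at B3LYP-D3(BJ)/def2-SVP in the gas phase that comes to -66.1 kcal/mol. On the same geometries the more reliable ωB97M-V/def2-TZVP gives this step a reaction energy of -77.1 kcal/mol.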